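The bonds that have to change in `O=C[C@H:3]1[CH2:8][c:4]2cccc[c:9]21>>O=C/[CH:3]=[c:9]1/cccc[c:4]1=[CH2:8]` are C3-C8, C3-C9 and C4-C8. As drawn, from left to right, this step is an electrocyclic ring opening of a cyclobutene. The reactant `O=C[C@H:3]1[CH2:8][c:4]2cccc[c:9]21` has two rings. A four-membered ring runs through C3, C8, C4 and C9, and it shares C4 and C9 with a benzene ring, whose other four carbons each carry one hydrogen. C3 is the stereocentre of the molecule: it bears one hydrogen and a formyl group, and its ring neighbours are C8 and C9. C8 is a methylene carbon with two hydrogens and no substituent, and its ring neighbours are C3 and C4. The two saturated carbons of the four-membered ring are thus bonded to each other, and that single bond, C3-C8, breaks. C3-C9 and C4-C8 are the single bonds that tie these two carbons to the benzene ring, and each rises to a double bond. No atom is gained or lost, so the product is an isomer of the reactant. The product `[CH2:8]=[c:4]1cccc/[c:9]1=[CH:3]/C=O` keeps one ring, the six-membered one, and that ring now carries two exocyclic double bonds on neighbouring carbons: C9 bears the double bond to C3, which holds the formyl group and one hydrogen, and C4 bears the double bond to C8, now a methylene end. The formyl carbon is joined to C3 by a single bond, so the carbonyl group and the C3-C9 double bond are conjugated as drawn. Barriers from the reactant at its lowest located minimum, in electronic energy, in the gas phase, on geometries optimised at B3LYP-D3(BJ)/def2-SVP. This step's barrier reads 36.4 kcal/mol at M06-2X/def2-TZVP and 37.4 kcal/mol at ωB97M-V/def2-TZVP, a move by +1.0 kcal/mol. The class's own record, 208 steps computed alike: a median move of +0.3 kcal/mol, eight of ten from 0.0 kcal/mol to +0.9 kcal/mol: this step lies over the upper end of that span. Between M06-2X/def2-TZVP and ωB97M-V/def2-TZVP the class's median move is small, +0.3 kcal/mol: on a next step of this class computed alike it is the allowance that counts: 0.6 kcal/mol around the barrier at M06-2X/def2-TZVP with the median added, as in eight of ten or more of these steps. Held against this step: the sum, 36.7 kcal/mol, lies 0.7 kcal/mol from the barrier at ωB97M-V/def2-TZVP, 37.4 kcal/mol: outside the allowance.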